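Start with what the drawings allow. In the diene `C[C:3]([CH:2]=[CH2:7])=[CH2:6]` the methyl group sits on C3, which is bonded to the terminal carbon C6, while C2, bearing one hydrogen, is bonded to the terminal carbon C7. In the second molecule, `CC(=O)/[CH:8]=[CH:5]/Cl`, the acetyl group sits on C8 and the chlorine on C5. Neither molecule has two alike ends, and that opens a fork. In the para pairing, C7-C8 and C6-C5 form, as in `C[C:3]([CH:2]=[CH2:7])=[CH2:6].CC(=O)/[CH:8]=[CH:5]/Cl>>CC(=O)[C@@H:8]1[CH2:7][CH:2]=[C:3](C)[CH2:6][C@H:5]1Cl`. In the meta pairing, C7-C5 and C6-C8 form, as in `C[C:3]([CH:2]=[CH2:7])=[CH2:6].CC(=O)/[CH:8]=[CH:5]/Cl>>CC(=O)[C@H:8]1[CH2:6][C:3](C)=[CH:2][CH2:7][C@@H:5]1Cl`. Either way the product has a six-membered ring: C2-C3 rises to a double bond, and C7-C2, C3-C6 and the bond between C5 and C8 each drop to a single bond. Each pairing then goes by two names, which leaves four paths: exo para, endo meta, endo para and exo meta.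

What has to be known? For any talk of how far a bond has changed, bond orders are Wiberg bond orders in the IAO basis, at B3LYP-D3(BJ)/def2-SVP. How far apart are the new partners at each transition state, how far have the bonds come, and how high is each barrier?

Take the exo para path. The optimised structure has C7-C8 at 2.48 Å and C6-C5 at 2.08 Å at the transition state of the exo para path, and on average the two forming bonds stand at 35% of their change in bond order. Now the energy scale: energies are given in electronic energy at ωB97M-V/def2-TZVP//B3LYP-D3(BJ)/def2-SVP in the gas phase, unless something else is named, and a barrier is counted from the separated molecules. This path has a 17.8 kcal/mol barrier in electronic energy above the separated molecules at ωB97M-V/def2-TZVP//B3LYP-D3(BJ)/def2-SVP in the gas phase on the exo para path.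

What of the meta pairing? The calculation finds C7-C5 at 2.08 Å and C6-C8 at 2.45 Å at the transition state of the endo meta path, and on average the two forming bonds stand at 35% of their change in bond order. This path comes to a 16.8 kcal/mol barrier in electronic energy above the separated molecules at ωB97M-V/def2-TZVP//B3LYP-D3(BJ)/def2-SVP in the gas phase on the endo meta path.

The endo para path makes the same two bonds as exo para, under the other name. Its saddle point shows C7-C8 at 2.51 Å and C6-C5 at 2.09 Å at the transition state of the endo para path, and on average the two forming bonds stand at 34% of their change in bond order. It has a 16.8 kcal/mol barrier in electronic energy above the separated molecules at ωB97M-V/def2-TZVP//B3LYP-D3(BJ)/def2-SVP in the gas phase on the endo para path.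

That leaves exo meta, with C7-C5 at 2.10 Å and C6-C8 at 2.42 Å at the transition state of the exo meta path, and on average the two forming bonds stand at 35% of their change in bond order. Its barrier is an 18.5 kcal/mol barrier in electronic energy above the separated molecules at ωB97M-V/def2-TZVP//B3LYP-D3(BJ)/def2-SVP in the gas phase on the exo meta path.

Do the four separate? Across the paths stands a range of 1.7 kcal/mol between the lowest and the highest value of the barrier in electronic energy above the separated molecules at ωB97M-V/def2-TZVP//B3LYP-D3(BJ)/def2-SVP in the gas phase in the series. Take endo meta beside endo para: the barrier in electronic energy above the separated molecules at ωB97M-V/def2-TZVP//B3LYP-D3(BJ)/def2-SVP in the gas phase of the endo meta path and that of the endo para path lie 0.0 kcal/mol apart, which counts as about the same. A sceptic stops here, with this statement: the endo meta path and the endo para path lie too close to name a winner. And the exo paths? The barrier in electronic energy above the separated molecules at ωB97M-V/def2-TZVP//B3LYP-D3(BJ)/def2-SVP in the gas phase of the endo meta path and that of the exo para path lie 1.0 kcal/mol apart, which counts as about the same. For the remaining path, going from the exo meta path to the endo meta path lowers the barrier in electronic energy above the separated molecules at ωB97M-V/def2-TZVP//B3LYP-D3(BJ)/def2-SVP in the gas phase by 1.7 kcal/mol, from 18.5 kcal/mol to 16.8 kcal/mol.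

What sets the transition states apart inside? Which new bond has come further on each path? C6-C5 at the transition state of the exo para path, 2.08 Å, is shorter than C7-C8, 2.48 Å, and at the transition state of the exo para path, C7-C8 is less advanced than C6-C5. C6-C8 at the transition state of the endo meta path, 2.45 Å, is longer than C7-C5, 2.08 Å, and at the transition state of the endo meta path, C7-C5 is further along than C6-C8. C6-C5 at the transition state of the endo para path, 2.09 Å, is shorter than C7-C8, 2.51 Å, and at the transition state of the endo para path, C6-C5 is further along than C7-C8. For exo meta the lengths are all there is: C6-C8 at the transition state of the exo meta path, 2.42 Å, is longer than C7-C5, 2.10 Å.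

How evenly do the two bonds form? The para pairing shows a synchronicity of 0.75 at the transition state of the exo para path and a synchronicity of 0.69 at the transition state of the endo para path. The meta pairing shows a synchronicity of 0.73 at the transition state of the endo meta path and a synchronicity of 0.80 at the transition state of the exo meta path.

Where on the path do these saddle points stand? The transition state is early in all four paths.

And the products, once the ring is closed? In rising order of the reaction energy in electronic energy between the separate, relaxed molecules of the two sides at ωB97M-V/def2-TZVP//B3LYP-D3(BJ)/def2-SVP in the gas phase: the endo meta path, -49.0 kcal/mol, and the exo meta path, -49.0 kcal/mol, and the endo para path, -48.9 kcal/mol, and the exo para path, -48.9 kcal/mol, about the same.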